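Notes to self on `O=C(O)[C:7]1([CH:6]=[C:5]=[O:3])N[NH:8]1>>O=C(O)[c:7]1[nH][nH:8][c:5](=[O:3])[cH:6]1`. Reading the reactant `[O:3]=[C:5]=[CH:6][C:7]1(C(=O)O)N[NH:8]1` as drawn: C7 is a ring carbon of a three-membered ring whose other two members are nitrogens, one of them N8. C7 also carries a carboxylic acid group and the carbon C6. C6 has one hydrogen and is doubly bonded to C5, which in turn is doubly bonded to O3, so two cumulated double bonds hang off the small ring. N8 carries a hydrogen and is bonded to the other ring nitrogen.

In the product `O=C(O)[c:7]1[cH:6][c:5](=[O:3])[nH:8][nH]1` a five-membered ring holds C7, C6, C5, N8 and the other nitrogen. To get there, N8-C5 forms and N8-C7 breaks, so N8 moves from one carbon to the other while it stays bonded to its nitrogen neighbour. At the saddle point four of the five labelled atoms form a ring, and a bond that changes only in its computed order, C5-O3, lies outside that ring.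

The saddle point and the minima on both sides were optimised at B3LYP-D3(BJ)/def2-SVP; the other levels are single points on those structures. Convention for these notes: unless something else is named, an energy here is an electronic energy at B3LYP-D3(BJ)/def2-SVP in the gas phase, and a barrier is counted from the minimum at the reactant end of the path.

Questions to keep open. What does leaving out the dispersion correction do to the barrier of this step? What does a change of level in both functional and basis set do to it?

The shifts come next, taken from the geometry's own level. For the uncorrected level, going from B3LYP-D3(BJ)/def2-SVP to B3LYP/def2-SVP//B3LYP-D3(BJ)/def2-SVP, in electronic energy in the gas phase, moves the barrier, counted from the minimum at the reactant end of the path, by 0.3 kcal/mol, which counts as about the same. For the other single-point level, going from B3LYP-D3(BJ)/def2-SVP to M06-2X/def2-TZVP//B3LYP-D3(BJ)/def2-SVP, in electronic energy in the gas phase, raises the barrier, counted from the minimum at the reactant end of the path, by 6.3 kcal/mol.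

How high is the barrier itself at each level? In the calculation, keeping the structures of the saddle point and of the minima on both sides as B3LYP-D3(BJ)/def2-SVP gave them, the barrier in electronic energy above the minimum at the reactant end of the path in the gas phase is 35.8 kcal/mol at B3LYP-D3(BJ)/def2-SVP, 36.1 kcal/mol at B3LYP/def2-SVP and 42.1 kcal/mol at M06-2X/def2-TZVP.

What about the energy between the two ends? The geometry's own level has a reaction energy in electronic energy between the minima at the two ends of the path at B3LYP-D3(BJ)/def2-SVP in the gas phase that comes to -51.7 kcal/mol. Next in the same order comes a reaction energy in electronic energy between the minima at the two ends of the path at B3LYP/def2-SVP//B3LYP-D3(BJ)/def2-SVP in the gas phase that comes to -51.6 kcal/mol. The remaining single point yields a reaction energy in electronic energy between the minima at the two ends of the path at M06-2X/def2-TZVP//B3LYP-D3(BJ)/def2-SVP in the gas phase that comes to -44.0 kcal/mol.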